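`C[C@H:4]1[C:9](c2ccccc2F)=[CH:6][CH2:8][S:2]1(=O)=O`

Let us start with the five-membered ring on the board. S2 carries two oxygens and is bonded to C4 and to C8. C4 bears a methyl group, and C8 is a plain methylene. C9, next door to C4, bears a phenyl ring with fluorine on the carbon beside the point of attachment, and C9 is doubly bonded to C6.

Here is the step as we draw it: `C[C@H:4]1[C:9](c2ccccc2F)=[CH:6][CH2:8][S:2]1(=O)=O>>C/[CH:4]=[C:9](\c1ccccc1F)[CH:6]=[CH2:8].O=[S:2]=O`. As drawn, from left to right, this step is a cheletropic loss of sulfur dioxide from a 3-sulfolene to a diene. Reading across the arrow, C4-S2 breaks and C8-S2 breaks, and sulfur leaves with its two oxygens. C4-C9 rises to a double bond, C6-C8 rises to a double bond, and C9-C6 drops to a single bond.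

Now we want to write a number on the board for the climb to the saddle point. Which energy do we quote? Counted from where? Worked out with which method? We fix the convention now: barriers are counted from the reactant at its lowest located minimum; unless something else is named they are given in electronic energy, in the gas phase, at ωB97M-V/def2-TZVP//B3LYP-D3(BJ)/def2-SVP. The climb comes out as a barrier in electronic energy above the reactant at its lowest located minimum at ωB97M-V/def2-TZVP//B3LYP-D3(BJ)/def2-SVP in the gas phase that comes to 32.7 kcal/mol.

Where else can the count start? The minimum at the reactant end of the path is a starting point of its own. From there the calculation has a barrier in electronic energy above the minimum at the reactant end of the path at ωB97M-V/def2-TZVP//B3LYP-D3(BJ)/def2-SVP in the gas phase that comes to 32.7 kcal/mol.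

Next we keep the geometries as they stand and change the level. What does each level give for this saddle point? The barrier in electronic energy above the reactant at its lowest located minimum in the gas phase, always with the saddle point and the minima on both sides as optimised at B3LYP-D3(BJ)/def2-SVP, comes to 19.3 kcal/mol at B3LYP-D3(BJ)/def2-SVP, 29.7 kcal/mol at M06-2X/6-31G(d), 30.9 kcal/mol at M06-2X/def2-TZVP, 31.3 kcal/mol at PBE0-D3(BJ)/def2-TZVP and 32.7 kcal/mol at ωB97M-V/def2-TZVP. And how far does each stand from the level of the geometries? In electronic energy in the gas phase, the change from B3LYP-D3(BJ)/def2-SVP to M06-2X/6-31G(d)//B3LYP-D3(BJ)/def2-SVP raises the barrier, counted from the reactant at its lowest located minimum, by 10.4 kcal/mol. Next, in electronic energy in the gas phase, the change from B3LYP-D3(BJ)/def2-SVP to M06-2X/def2-TZVP//B3LYP-D3(BJ)/def2-SVP raises the barrier, counted from the reactant at its lowest located minimum, by 11.6 kcal/mol. Then, in electronic energy in the gas phase, the change from B3LYP-D3(BJ)/def2-SVP to PBE0-D3(BJ)/def2-TZVP//B3LYP-D3(BJ)/def2-SVP raises the barrier, counted from the reactant at its lowest located minimum, by 12.0 kcal/mol.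

Where does the step lead? Across the arrow stand the open-chain carbon skeleton and sulfur dioxide. The step shows a reaction energy of 2.4 kcal/mol in electronic energy between the minima at the two ends of the path at B3LYP-D3(BJ)/def2-SVP in the gas phase. It also shows a reaction energy of 15.5 kcal/mol in electronic energy between the minima at the two ends of the path at ωB97M-V/def2-TZVP//B3LYP-D3(BJ)/def2-SVP in the gas phase.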